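In `CC(=O)Oc1cc[c:3]([O:7]/[C:1](C(F)(F)F)=[N:2]/C)cc1>>CC(=O)Oc1cc[c:3]([N:2](C)[C:1](C(F)(F)F)=[O:7])cc1`, the bond N2-C3 forms and the bond C3-O7 breaks, both at the ring carbon C3. The step drawn here, read from left to right, is a Chapman rearrangement. One molecule stands on each side of the arrow, and no other species enters the equation. The reactant `C/[N:2]=[C:1](/[O:7][c:3]1ccc(OC(C)=O)cc1)C(F)(F)F` is an aryl imidate, a chain of C3, O7, C1 and N2 in which O7 joins the ring to C1 by single bonds and C1 is double-bonded to N2. C1 also carries a trifluoromethyl group, and N2 carries a methyl group. C3 is one carbon of a six-membered benzene ring; its two ring neighbours each bear a hydrogen, and the ring carbon para to it bears an acetate ester group, attached through the ester's single-bonded oxygen. The product `CC(=O)Oc1cc[c:3]([N:2](C)[C:1](=[O:7])C(F)(F)F)cc1` is an amide and an isomer of the reactant. In it, N2 is bonded to three carbons: C3 of the ring, C1 and the methyl carbon. O7-C1 rises to a double bond, the carbonyl of the amide, and C1-N2 drops to a single bond. O7 ends bonded to C1 alone. A barrier is counted from the reactant at its lowest located minimum; the level is B3LYP-D3(BJ)/def2-SVP throughout, and the kind of energy is electronic; the structures are the gas-phase ones throughout, and a solvent model is laid on them in single-point calculations. In the gas phase this step's barrier is 44.2 kcal/mol; in a conductor-like polarizable continuum model of acetonitrile it is 42.0 kcal/mol; that makes a shift of -2.2 kcal/mol. Taking the 151 counted steps of the class together, the barrier shifts by a median of -2.1 kcal/mol, in eight of ten steps by -3.5 kcal/mol to -1.1 kcal/mol; this step belongs to those counted and lies within that span. Should a further step of the class come up, to get the barrier in the conductor-like model of acetonitrile, take 2.1 kcal/mol off the one in the gas phase; the margin on that is 1.4 kcal/mol, the farthest that the span runs from its median; such a margin leaves the continuum model's own error aside; at 1.4 kcal/mol the margin is over half of the median's 2.1 kcal/mol: the rule says which way the barrier shifts rather than how far. This step's barrier by the rule is 44.2 kcal/mol less 2.1 kcal/mol, which is 42.1 kcal/mol, while the conductor-like model of acetonitrile gives 42.0 kcal/mol, and that leaves 0.1 kcal/mol, inside the margin; without the 2.1 kcal/mol of the rule the gap is 2.2 kcal/mol.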